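Which groups sit on the reacting atoms as drawn? In `COC(=O)c1ccc([S@:2]([CH2:4][CH:9]=[CH2:1])=[O:3])cc1>>COC(=O)c1ccc([S:2][O:3][CH2:1][CH:9]=[CH2:4])cc1`, the left side has sulfur S2 with three partners: oxygen O3 by a double bond, the methylene carbon C4 of an allyl chain, and a benzene ring that carries a methyl ester group para to the sulfur. S2 is drawn as a stereocentre. C4 is joined to C9, which bears one hydrogen, and C9 is double-bonded to C1, the methylene end of the chain.

As drawn, from left to right, this step is a [2,3]-sigmatropic rearrangement of an allylic sulfoxide or selenoxide (the Mislow-Evans type).

What is the molecule on the right? It is an allyl sulfenate ester and an isomer of the molecule on the left. S2 has two partners there, the aryl ring and O3, and it carries no stereo mark. O3 bears the allyl chain through C1, and C4 is now the methylene end of that chain.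

Which bonds are new, and which are gone? C1-O3 forms, joining oxygen to the carbon that was the alkene end. C4-S2 breaks, and the chain has no bond to sulfur on the right.

Which bonds change their drawn order? C1-C9 drops to a single bond. C9-C4 rises to a double bond. S2-O3 drops to a single bond.

What else stands at the reacting atoms? C1 and C4 each bear two hydrogens and no other substituent. Neither side carries a formal charge as drawn.

By reaction energy is meant the difference between the reactant and the product, each at its lowest located minimum; the energies are electronic, in the gas phase; only the level of the energy changes: the geometries are those of B3LYP-D3(BJ)/def2-SVP.

This step's reaction energy reads -2.5 kcal/mol at M06-2X/def2-TZVP and 0.0 kcal/mol at ωB97M-V/def2-TZVP; the shift is +2.5 kcal/mol.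

Within the class, over 139 counted steps, the median shift is +1.4 kcal/mol, with eight of ten between 0.0 kcal/mol and +2.2 kcal/mol; this step is among those counted and lies over that span.

As to a further step of the class, the reaction energy at ωB97M-V/def2-TZVP is estimated as the one at M06-2X/def2-TZVP plus 1.4 kcal/mol; the margin is 1.4 kcal/mol (how far the span above reaches from its median); such a margin covers the move from one level to the other and says nothing of the error left at the second.

This step by the rule: -2.5 kcal/mol plus 1.4 kcal/mol comes to -1.1 kcal/mol; the value computed at ωB97M-V/def2-TZVP is 0.0 kcal/mol, a gap of 1.1 kcal/mol, inside the margin; a step beyond the span's end nearer the median can still lie inside the margin, which is the span's longer side.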